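What exactly is drawn here? The step reads `CCOC(=O)[N-:3]/[N+:1](C)=[N:5]/C.C[CH:4]=[CH2:7]>>CCOC(=O)[N:3]1[N:1](C)[N:5](C)[CH2:7][C@@H:4]1C`. On the left, N3 carries the ethoxycarbonyl group and a formal negative charge. Next to it stands N1, with a methyl group and a formal positive charge, double-bonded to N5, which bears a methyl group of its own. In the alkene, C4 carries the methyl group and C7 is the methylene end. The step drawn here, read from left to right, is a 1,3-dipolar cycloaddition of an azimine to an alkene.

Which bonds have to change? Two bonds form, N5-C7 and N3-C4. N5-N1 drops to a single bond, and C7-C4 drops to a single bond. The nitrogen with the ethoxycarbonyl group ends up bonded to the carbon with the methyl group, and the product holds a ring of five atoms: three nitrogens and two carbons.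

What has to be known before a barrier for this step can be trusted? The level, to begin with. The saddle point and the minima on both sides were optimised at B3LYP-D3(BJ)/def2-SVP in the gas phase, and the saddle point has the exo shape. The energies at B3LYP/6-31G(d) and M06-2X/def2-TZVP are single points on those geometries. The level is B3LYP-D3(BJ)/def2-SVP in the gas phase and the energies are given in electronic energy, unless something else is named; a barrier is counted from the separated molecules. How far does the barrier differ from one level to another? And what sign does each difference carry?

In the calculation, in electronic energy in the gas phase, the change from B3LYP-D3(BJ)/def2-SVP to B3LYP/6-31G(d)//B3LYP-D3(BJ)/def2-SVP raises the barrier, counted from the separated molecules, by 8.7 kcal/mol. With the second single point, in electronic energy in the gas phase, the change from B3LYP-D3(BJ)/def2-SVP to M06-2X/def2-TZVP//B3LYP-D3(BJ)/def2-SVP raises the barrier, counted from the separated molecules, by 7.4 kcal/mol.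

Those are differences, and a careful reader asks for the barriers themselves. As computed, the barrier in electronic energy above the separated molecules in the gas phase, always with the saddle point and the minima on both sides as optimised at B3LYP-D3(BJ)/def2-SVP, comes to 4.0 kcal/mol at B3LYP-D3(BJ)/def2-SVP, 12.7 kcal/mol at B3LYP/6-31G(d) and 11.4 kcal/mol at M06-2X/def2-TZVP.

And the energy of the whole step, from the two separate molecules to the ring? The starting figure is a reaction energy of -49.3 kcal/mol in electronic energy between the separate, relaxed molecules of the two sides at B3LYP-D3(BJ)/def2-SVP in the gas phase. Next stands a reaction energy of -40.3 kcal/mol in electronic energy between the separate, relaxed molecules of the two sides at B3LYP/6-31G(d)//B3LYP-D3(BJ)/def2-SVP in the gas phase. The third figure is a reaction energy of -49.6 kcal/mol in electronic energy between the separate, relaxed molecules of the two sides at M06-2X/def2-TZVP//B3LYP-D3(BJ)/def2-SVP in the gas phase.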